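The bonds to be made and broken are read from the drawing `CCOc1cc[c:5]([O:2][C:6](OC)=[S:8])cc1>>CCOc1cc[c:5]([S:8][C:6](OC)=[O:2])cc1`: C5-S8 is new on the product side, and C5-O2 is gone. As drawn, from left to right, this step is a 1,3 shift of an aryl group from oxygen to sulfur in O-aryl thiono compounds. The reactant is a thionocarbonate. Its benzene ring carries two substituents in a para relationship: an ethoxy group on the ring carbon opposite C5, and the oxygen O2 on C5. C5 itself bears no hydrogen and is bonded to two ring carbons and to O2. O2 is a bridging atom, joined by single bonds to C5 and C6. C6 has three neighbours: O2, the oxygen of a methoxy group, and S8, to which it is joined by a double bond. S8 is a terminal atom with C6 as its sole partner. The product is a thiocarbonate. In it S8 is the bridging atom, joined by single bonds to the ring carbon C5 and to C6, and O2 is a terminal carbonyl oxygen on C6. O2-C6 rises to a double bond, and C6-S8 drops to a single bond. Neither molecule carries a formal charge. All energies are electronic energies in the gas phase; by reaction energy is meant the difference between the reactant and the product, each at its lowest located minimum; the geometries come from B3LYP-D3(BJ)/def2-SVP and stay the same at both levels. This step's reaction energy is -13.7 kcal/mol at B3LYP-D3(BJ)/def2-SVP and -16.7 kcal/mol at B3LYP-D3(BJ)/def2-TZVP: the reaction energy shifts by -3.0 kcal/mol. For this class (253 counted steps), the shift has its median at -2.4 kcal/mol; -2.9 kcal/mol to -2.2 kcal/mol holds eight of ten; among those counted, this step lies under that span. With a further step of this class in hand, the reaction energy at B3LYP-D3(BJ)/def2-TZVP is estimated as the one at B3LYP-D3(BJ)/def2-SVP less 2.4 kcal/mol, give or take 0.5 kcal/mol, that span's farthest reach from its median; the margin is on the shift between the two levels alone, not on how accurate either level is. Applied to this step, the rule turns -13.7 kcal/mol into -16.1 kcal/mol (less 2.4 kcal/mol), against -16.7 kcal/mol at B3LYP-D3(BJ)/def2-TZVP, a gap of 0.6 kcal/mol, outside the margin; without the median shift the two values lie 3.0 kcal/mol apart.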